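Bonds to make and rewrite, all in `Cn1[cH:5][cH:6][cH:3][c:8]1N>>CN1[C@@H:5]2[CH:6]=[CH:3][C@:8]12N`: C5-C8 has to be made, and C5-C6, C6-C3 and C3-C8 have to be rewritten. This step is classed by the bonds that change in it: a carbon-carbon bond forms, an aromatic carbon-carbon bond becomes a double bond, two aromatic carbon-carbon bonds become single bonds and two aromatic carbon-nitrogen bonds become single bonds; the other members are steps that start from one molecule, taken from two public data sets and computed anew, that share this pattern. The sorting looks at the changing bonds and at which of them share an atom, at nothing beyond in the molecule; the members hold up to 9 non-hydrogen atoms.

The reactant is a pyrrole, a five-membered aromatic ring. Its ring nitrogen carries a methyl group and is bonded to C5 and C8. C5, C6 and C3 carry one hydrogen each, and C8 carries the amino group and no hydrogen. C5 and C8 are linked through the nitrogen on one side and through C6 and C3 on the other. C5-C8 forms straight across the ring. C5-C6 drops to a single bond, C6-C3 rises to a double bond, and C3-C8 drops to a single bond. No atom leaves, and one molecule gives one molecule. What is new in the product is a fused pair of rings sharing C5-C8: a ring of three atoms, made of the nitrogen, C5 and C8, and a ring of four carbons, C5, C6, C3 and C8, which holds the double bond. C5 now bears its hydrogen, the nitrogen, C6 and C8; C8 bears the amino group, the nitrogen, C3 and C5. The drawing fixes the configuration at both.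

In this class one molecule passes through the saddle point; level, geometries and harmonic frequencies: B3LYP-D3(BJ)/def2-SVP, gas phase; both barriers count from the minimum at the reactant end of the path. The energy that vibrations keep at absolute zero, the zero-point energy, differs between starting point and saddle point: that difference is added to the electronic barrier. This step's barrier: 98.2 kcal/mol in electronic energy, 94.9 kcal/mol with zero-point energy; the correction is -3.3 kcal/mol. Among 58 steps of this class the correction runs from -2.9 kcal/mol to -1.6 kcal/mol in four cases of five, with -2.4 kcal/mol as its median; the step told here lies under that range. The rule to carry over: electronic barrier less 2.4 kcal/mol gives the barrier with zero-point energy, within 0.8 kcal/mol for at least four in five counted steps. Here: 98.2 kcal/mol less 2.4 kcal/mol leaves 95.8 kcal/mol, against 94.9 kcal/mol computed: 0.9 kcal/mol apart, outside the margin.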